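As drawn in `C[C-:9](C)/[NH+:1]=[N:2]\N.O[CH3:3]>>C[C:9](C)([NH:1][NH:2]N)[CH2:3]O`, two methyl groups sit on the reacting carbon C9 and a hydroxyl group sits on the reacting carbon C3. What changes in this step is this: a carbon-carbon bond forms, a hydrogen-nitrogen bond forms, a carbon-hydrogen bond breaks and a nitrogen-nitrogen double bond becomes a single bond; the class of this step holds steps that start from two molecules, taken from a public data set and computed anew, that share one pattern of such changes with it. For the class it counts which bonds change and which of them share an atom, nothing else in the molecules; no member has more than 9 non-hydrogen atoms. The reactant `C[C-:9](C)/[NH+:1]=[N:2]\N` is an open chain: C9 carries a formal negative charge and is bonded to N1, which carries a formal positive charge and one hydrogen. N1 is double-bonded to N2, and N2 bears an amino group and no hydrogen. The other reactant, `[CH3:3]O`, is methanol, whose carbon C3 bears the hydroxyl group and three hydrogens, one of them H3. Two bonds form and one breaks: C9-C3 forms between the two molecules, N2-H3 forms in the same step, and C3-H3 breaks. In the product `C[C:9](C)([CH2:3]O)[NH:1][NH:2]N`, both formal charges are gone. C9 now bears two methyl groups, N1 and C3; C3 bears C9, the hydroxyl group and two hydrogens; N1 bears one hydrogen and has single bonds to C9 and N2; N2 bears N1, the amino group and the former H3. The three nitrogens form an open chain. In this class two molecules meet at the saddle point; its barriers here are measured from the separated molecules, at B3LYP-D3(BJ)/def2-SVP, gas phase, on that level's own geometries and harmonic frequencies. A barrier with zero-point energy is the electronic barrier plus the change in the energy that vibrations retain at absolute zero. For this step the calculation gives 33.1 kcal/mol in electronic energy and 32.2 kcal/mol with zero-point energy: its correction is -0.9 kcal/mol. 36 steps counted for the class: a median correction of -1.1 kcal/mol, four in five between -2.0 kcal/mol and -0.4 kcal/mol; this step's correction lies inside that range. A margin of 0.9 kcal/mol around the electronic barrier less 1.1 kcal/mol took in at least four in five of these steps: keep it for a further step. Here: 33.1 kcal/mol less 1.1 kcal/mol leaves 32.0 kcal/mol, against 32.2 kcal/mol computed: 0.2 kcal/mol apart, inside the margin.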